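The azide `C=C[N:3]=[N+:2]=[N-:1]` carries a vinyl group on N3. N1 stands at the end of the nitrogen chain and bears no substituent. The alkene `CC(C)O[CH:6]=[C:9](C)C` has an isopropoxy group and a hydrogen on C6, and two methyl groups on C9. The two molecules can join in two senses, and each sense closes a five-membered ring. The path with the methyl-bearing carbon at terminal nitrogen is drawn as `C=C[N:3]=[N+:2]=[N-:1].CC(C)O[CH:6]=[C:9](C)C>>C=C[N:3]1[N:2]=[N:1][C:9](C)(C)[C@H:6]1OC(C)C`: N3-C6 and N1-C9 form. Its product `C=CN1N=NC(C)(C)[C@H]1OC(C)C` has the isopropoxy-bearing carbon bonded to the vinyl-bearing nitrogen. The path with the methyl-bearing carbon at substituted nitrogen is drawn as `C=C[N:3]=[N+:2]=[N-:1].CC(C)O[CH:6]=[C:9](C)C>>C=C[N:3]1[N:2]=[N:1][C@@H:6](OC(C)C)[C:9]1(C)C`: N3-C9 and N1-C6 form. Its product `C=C[N:3]1[N:2]=[N:1][C@@H:6](OC(C)C)[C:9]1(C)C` has the two methyl groups on the carbon bonded to the vinyl-bearing nitrogen. In both senses C6-C9 drops to a single bond, and N3-N2 drops to a single bond as well.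

From the structures the forecaster reasoned that the oxygen on C6 would push electron density onto C9 and make C9 the nucleophilic end. The forecaster thought that N1 would take up this density and that N3 would bond to C6 as the carbon turning cationic in character. The two methyl groups on C9 should also meet less resistance at the bare N1 than at N3 with its vinyl group. The forecaster judged that these two arguments would reinforce each other in the gap between the two barriers. The forecaster expected that the path with the methyl-bearing carbon at terminal nitrogen would have the lower barrier.

The setting, unless another is named: electronic energy, ωB97M-V/def2-TZVP//B3LYP-D3(BJ)/def2-SVP, the gas phase, with a barrier measured from the separated molecules. On the order of the two barriers, the blind forecast that the methyl-bearing carbon at terminal nitrogen path would have the lower barrier holds: the barrier in electronic energy above the separated molecules at ωB97M-V/def2-TZVP//B3LYP-D3(BJ)/def2-SVP in the gas phase on the methyl-bearing carbon at terminal nitrogen path, 18.4 kcal/mol, is lower than that on the methyl-bearing carbon at substituted nitrogen path, 22.1 kcal/mol. The blind forecast of 4.0 kcal/mol for the gap by which the methyl-bearing carbon at terminal nitrogen path would lie below the other, both barriers taken in electronic energy above the separated molecules at ωB97M-V/def2-TZVP//B3LYP-D3(BJ)/def2-SVP in the gas phase, came out 0.3 kcal/mol too large, which counts as a hit.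

The calculation locates a saddle point on each path, and in each the reacting atoms form a ring of five atoms. Bond orders are Wiberg bond orders in the IAO basis, at B3LYP-D3(BJ)/def2-SVP. N3-C6 stands at 24% of its change in bond order at the transition state of the methyl-bearing carbon at terminal nitrogen path, and N1-C9 stands at 43% of its change in bond order. At the transition state of the methyl-bearing carbon at terminal nitrogen path, N3-C6 is less advanced than N1-C9. Turning to the other sense of addition, N3-C9 stands at 30% of its change in bond order at the transition state of the methyl-bearing carbon at substituted nitrogen path, and N1-C6 stands at 37% of its change in bond order.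

The methyl-bearing carbon at terminal nitrogen path is favoured over the methyl-bearing carbon at substituted nitrogen path, of the paths computed: the barrier in electronic energy above the separated molecules at ωB97M-V/def2-TZVP//B3LYP-D3(BJ)/def2-SVP in the gas phase of the methyl-bearing carbon at terminal nitrogen path lies 3.7 kcal/mol below that of the methyl-bearing carbon at substituted nitrogen path.

How far have the forming bonds come at the two saddle points? The mean share of their change in bond order that the two forming bonds have made at the transition state of the methyl-bearing carbon at substituted nitrogen path, 33%, and that at the transition state of the methyl-bearing carbon at terminal nitrogen path, 34%, are about the same. How evenly do the two new bonds share that progress? The synchronicity at the transition state of the methyl-bearing carbon at substituted nitrogen path, 0.90, is larger than that at the transition state of the methyl-bearing carbon at terminal nitrogen path, 0.71. As for the position along the reaction coordinate, the transition state is early in both paths.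

The two ring products can be set side by side as well: the reaction energy in electronic energy between the separate, relaxed molecules of the two sides at ωB97M-V/def2-TZVP//B3LYP-D3(BJ)/def2-SVP in the gas phase on the methyl-bearing carbon at substituted nitrogen path, -30.8 kcal/mol, is higher than that on the methyl-bearing carbon at terminal nitrogen path, -35.0 kcal/mol. With the energies taken at the level of the geometries, the barrier in electronic energy above the separated molecules at B3LYP-D3(BJ)/def2-SVP in the gas phase on the methyl-bearing carbon at terminal nitrogen path, 11.3 kcal/mol, is lower than that on the methyl-bearing carbon at substituted nitrogen path, 14.6 kcal/mol.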